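The partner `CCC[C:4]#[N+:6][S-:1]` carries a propyl chain on C4, with N6 next to that carbon and S1 bonded to N6 at the other end. The alkyne `C[C:8]#[C:2]C(F)F` has a methyl group on C8 and a difluoromethyl group on C2, and its counterpart `C[C:8]#[C:2]C(F)(F)F` has a trifluoromethyl group on that same carbon. Each product, such as `CCC[c:4]1[n:6][s:1][c:8](C)[c:2]1C(F)F`, holds a five-membered ring. Two bonds form, C4-C2 and S1-C8. The one change between the reactions is a fluorine in place of a hydrogen, in the group attached to C2, an atom that gains a bond.

From the structures one would expect the trifluoromethyl group to withdraw electrons more strongly than the difluoromethyl group. The forecaster reasoned that this would pull the empty orbital of the alkyne down further and strengthen the main orbital interaction with the other partner. The forecaster judged any penalty from the size of the group on C2 to be minor beside that electronic gain. The forecaster assumed a similarly bound complex of the two partners in both members, and it expected the gap counted from the complex to mirror the gap between the transition states. The forecaster concluded that the trifluoromethyl member should have the lower barrier. It judged the third fluorine to be an increment on a group already withdrawing strongly, and it expected a gap of matching scale.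

What follows is electronic energy at ωB97M-V/def2-TZVP on geometries from B3LYP-D3(BJ)/def2-SVP in the gas phase wherever nothing else is named, with each barrier counted from the complex of the two partners. On the order of the two barriers, the blind forecast that the trifluoromethyl member would have the lower barrier holds: the barrier in electronic energy above the complex of the two partners at ωB97M-V/def2-TZVP//B3LYP-D3(BJ)/def2-SVP in the gas phase for the difluoromethyl member, 16.0 kcal/mol, is higher than that for the trifluoromethyl member, 14.2 kcal/mol. The blind forecast of 1.5 kcal/mol for the gap by which the trifluoromethyl member would lie below the other, both barriers taken in electronic energy above the complex of the two partners at ωB97M-V/def2-TZVP//B3LYP-D3(BJ)/def2-SVP in the gas phase, came out 0.3 kcal/mol too small, which counts as a hit. In the calculation, the barrier in electronic energy above the complex of the two partners at ωB97M-V/def2-TZVP//B3LYP-D3(BJ)/def2-SVP in the gas phase of the difluoromethyl member lies 1.8 kcal/mol above that of the trifluoromethyl member.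

Next come the two transition states. Bond orders are Wiberg bond orders in the IAO basis, at B3LYP-D3(BJ)/def2-SVP. The first bond to ask about is the one that forms at the carbon carrying the varied group. The optimised structures have C4-C2 at 2.35 Å at the transition state of the difluoromethyl member and C4-C2 at 2.38 Å at the transition state of the trifluoromethyl member. The other new bond and the overall progress come next: the two members are about the same in the S1-C8 distance, the mean share of their change in bond order that the two forming bonds have made and the synchronicity, all at the transition state. At the transition state of the difluoromethyl member, S1-C8 and C4-C2 are about equally far along, and at the transition state of the trifluoromethyl member, S1-C8 and C4-C2 are about equally far along. Along the path, the transition state is early in both members.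

Where the step ends, the reaction energy in electronic energy between the minima at the two ends of the path at ωB97M-V/def2-TZVP//B3LYP-D3(BJ)/def2-SVP in the gas phase for the trifluoromethyl member, -81.1 kcal/mol, is lower than that for the difluoromethyl member, -78.1 kcal/mol. One further pair of barriers comes from the method used for the geometries, and it starts with a barrier of 13.5 kcal/mol in electronic energy above the complex of the two partners at B3LYP-D3(BJ)/def2-SVP in the gas phase for the difluoromethyl member. Beside it stands a barrier of 11.7 kcal/mol in electronic energy above the complex of the two partners at B3LYP-D3(BJ)/def2-SVP in the gas phase for the trifluoromethyl member.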